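In `C/[N:7]=[N+:9](\C)[N-:3]C` a chain of three nitrogens, N7, N9 and N3, carries one methyl group on each atom; N9 bears the formal positive charge and N3 the formal negative one. In `C[C:2]#[C:6]C` the triple bond joins C2 and C6, and each of these carbons bears one methyl group. N7-C2 forms and N3-C6 forms, so the reacting atoms close a ring of five atoms. The product is `CC1=C(C)N(C)N(C)N1C`, with all five methyl groups still in place.

How high should the climb be? Methyl groups on all three nitrogens should make the three-nitrogen dipole a strong electron donor toward the alkyne, and that should bring the barrier down. The forecaster expected some price from the methyl groups gathered near the forming ring. It expected a further price from the alkyne methyls bending back as C2 and C6 rehybridise.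

How far downhill should the whole step lie? The forecaster reasoned that two strong nitrogen-carbon single bonds would replace one alkyne pi bond and the weak pi system of the dipole. It thought the dipole high in energy, which should make the step clearly downhill. It expected lone-pair repulsion among the three adjacent nitrogens of the product to take part of that back.

Now the climb itself. The level is ωB97M-V/def2-TZVP//B3LYP-D3(BJ)/def2-SVP in the gas phase and the energies are given in electronic energy, unless something else is named; a barrier is counted from the separated molecules. The climb comes out as a 30.0 kcal/mol barrier in electronic energy above the separated molecules at ωB97M-V/def2-TZVP//B3LYP-D3(BJ)/def2-SVP in the gas phase. The blind forecast of 13.0 kcal/mol for the barrier in electronic energy above the separated molecules at ωB97M-V/def2-TZVP//B3LYP-D3(BJ)/def2-SVP in the gas phase came out 17.0 kcal/mol too low.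

What does the whole step release? Between its two sides lies a -52.1 kcal/mol reaction energy in electronic energy between the separate, relaxed molecules of the two sides at ωB97M-V/def2-TZVP//B3LYP-D3(BJ)/def2-SVP in the gas phase. On the energy of the overall change, the blind forecast of -42.0 kcal/mol for the reaction energy in electronic energy between the separate, relaxed molecules of the two sides at ωB97M-V/def2-TZVP//B3LYP-D3(BJ)/def2-SVP in the gas phase came out 10.1 kcal/mol too high.

How much does the height of the barrier depend on the method? Keeping the structures of the saddle point and of the minima on both sides as B3LYP-D3(BJ)/def2-SVP gave them, the barrier in electronic energy above the separated molecules in the gas phase is 25.4 kcal/mol at B3LYP-D3(BJ)/def2-SVP, 24.7 kcal/mol at B3LYP-D3(BJ)/6-31G(d), 28.5 kcal/mol at M06-2X/6-311+G(d,p), 25.1 kcal/mol at PBE0-D3(BJ)/def2-SVP and 30.0 kcal/mol at ωB97M-V/def2-TZVP. Each shift can be taken in turn. In electronic energy in the gas phase, the change from B3LYP-D3(BJ)/def2-SVP to B3LYP-D3(BJ)/6-31G(d)//B3LYP-D3(BJ)/def2-SVP moves the barrier, counted from the separated molecules, by 0.8 kcal/mol, which counts as about the same. Next comes a second comparison: in electronic energy in the gas phase, the change from B3LYP-D3(BJ)/def2-SVP to PBE0-D3(BJ)/def2-SVP//B3LYP-D3(BJ)/def2-SVP moves the barrier, counted from the separated molecules, by 0.3 kcal/mol, which counts as about the same. The third comparison closes the series: in electronic energy in the gas phase, the change from B3LYP-D3(BJ)/def2-SVP to M06-2X/6-311+G(d,p)//B3LYP-D3(BJ)/def2-SVP raises the barrier, counted from the separated molecules, by 3.0 kcal/mol.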